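The groups on and next to the reacting atoms can be read straight off the reaction as drawn: `[CH:2]#[N+:7][NH-:1].C/[CH:6]=[CH:5]\C#N>>C[C@@H:6]1[NH:1][N:7]=[CH:2][C@@H:5]1C#N`. As drawn, from left to right, this step is a 1,3-dipolar cycloaddition of a nitrile imine to an alkene.

In the nitrile imine `[CH:2]#[N+:7][NH-:1]`, hydrogen is the sole substituent on the three-atom chain: C2 at one end carries one hydrogen, N1 at the other end carries one hydrogen, and N7 in the middle carries neither hydrogen nor any group. C2 is joined to N7 by a triple bond and N7 to N1 by a single bond, with a formal positive charge on N7 and a formal negative charge on N1. The alkene `C/[CH:6]=[CH:5]\C#N` has its double bond between C5 and C6, and each of these two carbons bears one hydrogen. A cyano group stands on C5 and a methyl group on C6, and the two groups are drawn on the same side of the double bond. The cyano group and the methyl group are next to the reacting atoms, and neither of them takes part in the bond changes.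

Two bonds form. C2-C5 joins the carbon end of the nitrile imine to the alkene carbon that bears the cyano group, and N1-C6 joins the nitrogen end to the alkene carbon that bears the methyl group. C2-N7 drops to a double bond, and C5-C6 drops to a single bond. N7-N1 is drawn as a single bond on both sides of the arrow.

The product `C[C@@H:6]1[NH:1][N:7]=[CH:2][C@@H:5]1C#N` has a new ring through C2, C5, C6, N1 and N7, and it carries no formal charges. In it, C2 bears one hydrogen, N1 bears one hydrogen, C5 bears the cyano group and one hydrogen, and C6 bears the methyl group and one hydrogen, with C5 and C6 drawn as stereocentres.

In this class two molecules meet at the saddle point; level, geometries and harmonic frequencies: B3LYP-D3(BJ)/def2-SVP; ideal gases, 298.15 K, 1 atm each; barriers count from the separated molecules. From electronic to Gibbs free energy a barrier adds three changes: zero-point energy, thermal enthalpy, and entropy times minus the temperature. The barrier goes from 4.0 kcal/mol in electronic energy to 17.1 kcal/mol in free energy: by +13.1 kcal/mol. Two molecules become one unit at the saddle point, so free motion turns into vibration: the entropy term alone comes to +12.3 kcal/mol. Over 176 counted reactions of the class: a median of +13.2 kcal/mol, +12.5 kcal/mol to +14.3 kcal/mol for four in five; here it lies inside that range. A margin of 1.1 kcal/mol around the electronic barrier plus 13.2 kcal/mol took in at least four in five of these reactions: keep it for a further reaction. This reaction's own sum, 17.2 kcal/mol, misses the computed 17.1 kcal/mol by 0.1 kcal/mol: inside the margin.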